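What sits on the reacting atoms, before anyone claims anything? In `C/[N+:3]([O-:1])=[N:2]/C(F)(F)F`, N3 carries a methyl group and the oxygen O1, and it is doubly bonded to N2, which bears the trifluoromethyl group. In `[CH:5]#[C:7]C(C)=O`, C7 carries the acetyl group and C5 carries a hydrogen, and a triple bond joins these two carbons. Which bonds have to change? N2-C7 forms and O1-C5 forms, so a ring of five atoms closes, made of C7, C5, O1, N3 and N2. N2-N3 drops to a single bond, and C7-C5 drops to a double bond. The product as drawn is `CC(=O)C1=CON(C)N1C(F)(F)F`.

What could be expected from the drawing alone? The forecaster reasoned that the azoxy group was a poor dipole. Disrupting that group should cost considerable energy before the new bonds pay back. The forecaster expected a high barrier for a cycloaddition with so unreactive a dipole. Turning a triple bond into a double bond and two new bonds should release a good deal of energy. The forecaster thought that the lost delocalisation of the azoxy group would eat into that gain. It also reasoned that the weak nitrogen-oxygen and nitrogen-nitrogen bonds of the product would do the same. It concluded that the outcome would be moderately exothermic.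

Each of these claims needs a number, and each number needs a convention. What follows is electronic energy at ωB97M-V/def2-TZVP on geometries from B3LYP-D3(BJ)/def2-SVP in the gas phase wherever nothing else is named, with each barrier counted from the separated molecules.

How high is the climb to the saddle point? The calculation finds a barrier in electronic energy above the separated molecules at ωB97M-V/def2-TZVP//B3LYP-D3(BJ)/def2-SVP in the gas phase that comes to 21.9 kcal/mol. The blind forecast of 29.0 kcal/mol for the barrier in electronic energy above the separated molecules at ωB97M-V/def2-TZVP//B3LYP-D3(BJ)/def2-SVP in the gas phase came out 7.1 kcal/mol too high.

The second question concerns the two ends of the step. Between the starting molecules and the ring stands a reaction energy of -45.3 kcal/mol in electronic energy between the separate, relaxed molecules of the two sides at ωB97M-V/def2-TZVP//B3LYP-D3(BJ)/def2-SVP in the gas phase. The blind forecast of -14.0 kcal/mol for the reaction energy in electronic energy between the separate, relaxed molecules of the two sides at ωB97M-V/def2-TZVP//B3LYP-D3(BJ)/def2-SVP in the gas phase came out 31.3 kcal/mol too high.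

Can one number stand for one saddle point? To find out, keep the geometries and change the method that evaluates their energies. With the saddle point and the minima on both sides kept as optimised at B3LYP-D3(BJ)/def2-SVP, the barrier in electronic energy above the separated molecules in the gas phase comes to 15.4 kcal/mol at B3LYP-D3(BJ)/def2-SVP, 14.7 kcal/mol at PBE0-D3(BJ)/def2-SVP, 22.8 kcal/mol at ωB97X-D/6-311+G(d,p), 24.8 kcal/mol at ωB97X-D/def2-TZVP and 21.9 kcal/mol at ωB97M-V/def2-TZVP.

What does each method do relative to the one that supplied the geometries? Take the shifts one at a time. In electronic energy in the gas phase, the change from B3LYP-D3(BJ)/def2-SVP to PBE0-D3(BJ)/def2-SVP//B3LYP-D3(BJ)/def2-SVP moves the barrier, counted from the separated molecules, by 0.7 kcal/mol, which counts as about the same. Next in the comparison, in electronic energy in the gas phase, the change from B3LYP-D3(BJ)/def2-SVP to ωB97X-D/6-311+G(d,p)//B3LYP-D3(BJ)/def2-SVP raises the barrier, counted from the separated molecules, by 7.3 kcal/mol. The remaining pair of methods adds one more entry: in electronic energy in the gas phase, the change from B3LYP-D3(BJ)/def2-SVP to ωB97X-D/def2-TZVP//B3LYP-D3(BJ)/def2-SVP raises the barrier, counted from the separated molecules, by 9.4 kcal/mol.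

One question is still open: what happens once the molecules have surroundings? Two continuum models for each of two media answer it. For the first medium, going from the gas phase to a conductor-like polarizable continuum model of acetonitrile at B3LYP-D3(BJ)/def2-SVP, in electronic energy, raises the barrier, counted from the separated molecules, by 3.8 kcal/mol, and going from the gas phase to the SMD (solvation model based on density) continuum model of acetonitrile at B3LYP-D3(BJ)/def2-SVP, in electronic energy, raises the barrier, counted from the separated molecules, by 3.3 kcal/mol. For the second medium, going from the gas phase to a conductor-like polarizable continuum model of toluene at B3LYP-D3(BJ)/def2-SVP, in electronic energy, raises the barrier, counted from the separated molecules, by 2.1 kcal/mol, and going from the gas phase to the SMD (solvation model based on density) continuum model of toluene at B3LYP-D3(BJ)/def2-SVP, in electronic energy, raises the barrier, counted from the separated molecules, by 1.6 kcal/mol.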